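The bonds to be made and broken are those of `N#C[C:5]#[N+:4][O-:3].O=C1C=C(Br)C(=O)[CH:9]=[CH:1]1>>N#C[C:5]1=[N:4][O:3][C@H:9]2C(=O)C(Br)=CC(=O)[C@@H:1]12`: C5-C1 and O3-C9 are made, and no link between two atoms is broken outright. As drawn, from left to right, this step is a 1,3-dipolar cycloaddition of a nitrile oxide to an alkene. The nitrile oxide `N#C[C:5]#[N+:4][O-:3]` carries a cyano group on C5, which is triply bonded to N4; N4 bears a formal positive charge and O3, bonded to N4, a formal negative charge. The alkene partner `O=C1[CH:1]=[CH:9]C(=O)C(Br)=C1` is a bromobenzoquinone: a six-membered ring with two ketone carbonyl groups opposite each other and two carbon-carbon double bonds, one of them between C1 and C9. Each of C1 and C9 bears one hydrogen and is bonded to a carbonyl carbon. The carbonyl carbon on C9 is bonded in turn to the ring carbon that bears bromine, whereas the carbonyl carbon on C1 has a hydrogen-bearing ring carbon as its neighbour. The product `N#C[C:5]1=[N:4][O:3][C@H:9]2C(=O)C(Br)=CC(=O)[C@@H:1]12` is a bicycle with no formal charges. C5-C1 and O3-C9 close a five-membered ring of C5, N4, O3, C9 and C1, fused to the six-membered ring at C1-C9. C5-N4 is a double bond in this ring. C1-C9 drops to a single bond. C1 and C9 are stereocentres in the product, each drawn with a defined configuration. Both levels are run on one set of geometries, from B3LYP-D3(BJ)/def2-SVP; the comparison is of electronic energies in the gas phase; each reaction energy is taken between the separate, relaxed molecules of the two sides. From M06-2X/def2-TZVP to ωB97M-V/def2-TZVP this step's reaction energy goes from -36.0 kcal/mol to -40.8 kcal/mol: the reaction energy shifts by -4.8 kcal/mol. In this class, with 1,539 steps counted, the shift has its median at -4.3 kcal/mol; -5.1 kcal/mol to -3.3 kcal/mol holds eight of ten; this step is among those counted and lies inside that span. For a further step in this class, the class's rule gives that step's reaction energy at ωB97M-V/def2-TZVP as the one at M06-2X/def2-TZVP less 4.3 kcal/mol; 1.0 kcal/mol is the margin, that span's farthest reach from its median; the margin is on the shift between the two levels alone, not on how accurate either level is. Applied to this step, the rule turns -36.0 kcal/mol into -40.3 kcal/mol (less 4.3 kcal/mol); at ωB97M-V/def2-TZVP the calculation gives -40.8 kcal/mol; the difference, 0.5 kcal/mol, is inside the margin.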